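Look at the reaction as drawn, and read off which groups sit on or next to the reacting atoms: `F[C:8]([CH+]/C=[CH:6]/[c:1]1ccccc1)=[CH2:2]>>F[C+:8]1C=C[C@H:6]([c:1]2ccccc2)[CH2:2]1`. The step drawn here, read from left to right, is a 4 pi electrocyclic ring closure of a pentadienyl cation.

What do you find on the reacting atoms of the reactant? C2 is a methylene end, carrying two hydrogens and no substituent. Its neighbour C8 carries a fluorine atom and is joined to C2 by a double bond. At the other end of the chain, C6 carries one hydrogen and a phenyl group, attached through the ring carbon C1.

What lies between C8 and C6? Two carbons with no label, each carrying one hydrogen. The one bonded to C8 bears the formal positive charge, and the one bonded to C6 shares a double bond with it. So you have five carbons in a row, with a double bond on each side of the charged carbon. The phenyl group stands on one end of that row. The fluorine stands on the carbon next to the other end, and that end itself is the bare methylene.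

Which bonds change as drawn? The two ends of the row meet: C2-C6 forms, and C2-C8 drops to a single bond, as does the double bond between C6 and its unlabelled neighbour. What is new in the product, `F[C+:8]1C=C[C@H:6]([c:1]2ccccc2)[CH2:2]1`? It is a five-membered carbon ring, with a double bond between the two unlabelled carbons. C8 now bears the fluorine and the formal positive charge, C2 is a ring methylene, and C6 bears a hydrogen and the phenyl group and is drawn as a stereocentre.

Electronic energies in the gas phase, barriers from the reactant at its lowest located minimum; both levels on geometries from B3LYP-D3(BJ)/def2-SVP. At M06-2X/def2-TZVP this step's barrier is 16.5 kcal/mol, at ωB97M-V/def2-TZVP 14.3 kcal/mol: a move by -2.2 kcal/mol. Its class, 188 steps computed alike, has a median of -1.2 kcal/mol for that change, with eight of ten from -1.7 kcal/mol to -0.8 kcal/mol: this step lies under the lower end of that span. For a next step of this class computed alike: add the class's median to the barrier at M06-2X/def2-TZVP and allow for 0.5 kcal/mol: in eight of ten or more of these steps the sum lay that near the barrier at ωB97M-V/def2-TZVP. On this step itself 16.5 kcal/mol with the median added gives 15.3 kcal/mol, 1.0 kcal/mol from the 14.3 kcal/mol at ωB97M-V/def2-TZVP: outside that allowance; with nothing added the two barriers lie 2.2 kcal/mol apart; this step is one of the 188 steps counted.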